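Which bonds can this fluorinated diene and this fluorinated dienophile make to each other, and how high is the barrier on each path?

Good question, and the drawings alone take us some way. The diene is `F/[CH:2]=[CH:6]/[CH:3]=[CH2:8]`. One fluorine sits on its end carbon C2, the inner carbons C6 and C3 carry no group, and C8 is a bare methylene end. The dienophile is `COC(=O)[C:4](F)=[CH2:9]`. Its C4 carries a fluorine and the ester group, and its other carbon, C9, is a bare methylene end.

The two diene ends, C2 and C8, must each find one carbon of the dienophile, and that allows two pairings. In the ortho pairing, C8-C9 and C2-C4 form. In the meta pairing, C8-C4 and C2-C9 form. Either way two bonds form, and the reacting atoms make a ring of six atoms. C3-C6 rises to a double bond, C8-C3 and C6-C2 drop to single bonds, and C9-C4 drops to a single bond. Each pairing then comes as an endo and an exo path, with the same bonds under a different name. That makes four paths. The exo ortho path leads to `COC(=O)[C@]1(F)CCC=C[C@H]1F`, the exo meta path to `COC(=O)[C@@]1(F)CC=C[C@H](F)C1`, the endo ortho path to `COC(=O)[C@@]1(F)CCC=C[C@H]1F` and the endo meta path to `COC(=O)[C@@]1(F)CC=C[C@@H](F)C1`.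

From the structures the forecaster reasoned that the fluorine on C2 would give electron density to the diene and would build up the occupied-orbital coefficient on C8. The forecaster reasoned that the ester group would leave the empty-orbital coefficient largest on C9. The forecaster expected that the best overlap would pair C8 with C9 and C2 with C4, so the ortho paths should lie below the meta paths. The forecaster thought that the ester group over the diene would add overlap from its carbonyl, so the endo path should lie below the exo path in each pairing. The barriers should then run in the order endo ortho, exo ortho, endo meta and exo meta.

Now for the heights. Unless something else is named, an energy here is an electronic energy at ωB97M-V/def2-TZVP on geometries from B3LYP-D3(BJ)/def2-SVP in the gas phase, and a barrier is counted from the separated molecules. The blind forecast that the barriers would rise in the order the endo ortho path, the exo ortho path, the endo meta path and the exo meta path stays open: the calculation does not settle it: in rising order of the barrier in electronic energy above the separated molecules at ωB97M-V/def2-TZVP//B3LYP-D3(BJ)/def2-SVP in the gas phase: the endo ortho path, 18.7 kcal/mol, and the exo meta path, 18.7 kcal/mol, and the exo ortho path, 18.7 kcal/mol, and the endo meta path, 18.8 kcal/mol, about the same.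

Over all four paths the calculation has a range of 0.1 kcal/mol between the lowest and the highest value of the barrier in electronic energy above the separated molecules at ωB97M-V/def2-TZVP//B3LYP-D3(BJ)/def2-SVP in the gas phase in the series. Set two of them side by side: the barrier in electronic energy above the separated molecules at ωB97M-V/def2-TZVP//B3LYP-D3(BJ)/def2-SVP in the gas phase of the exo meta path and that of the endo ortho path lie 0.0 kcal/mol apart, which counts as about the same. The endo ortho path and the exo meta path lie too close to name a winner.

What do the transition states look like? By bond order is meant the Wiberg bond order in the IAO basis, at B3LYP-D3(BJ)/def2-SVP. The transition state is early in all four paths.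

Take the paths in turn. The exo ortho path joins C8 to C9 and C2 to C4: C8-C9 has covered 46% of the way to its product bond order at the transition state of the exo ortho path, and C2-C4 has covered 23% of the way to its product bond order. C8-C9 is further along than C2-C4 at the transition state of the exo ortho path, and on average the two forming bonds stand at 34% of their change in bond order at the transition state of the exo ortho path.

The exo meta path joins the other pairs of atoms: C8-C4 has covered 27% of the way to its product bond order at the transition state of the exo meta path, and C2-C9 has covered 40% of the way to its product bond order. Averaged over the pair, on average the two forming bonds stand at 34% of their change in bond order.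

Back on the ortho pairing, the endo path has the same two new bonds as its exo partner: C8-C9 has covered 47% of the way to its product bond order at the transition state of the endo ortho path, and C2-C4 has covered 22% of the way to its product bond order. At the transition state of the endo ortho path, C8-C9 is further along than C2-C4, and on average the two forming bonds stand at 35% of their change in bond order at the transition state of the endo ortho path.

The endo meta path completes the set: C8-C4 has covered 26% of the way to its product bond order at the transition state of the endo meta path, and C2-C9 has covered 42% of the way to its product bond order. For this pair, on average the two forming bonds stand at 34% of their change in bond order.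

How do the four compare in synchronicity? In rising order of the synchronicity at the transition state: the endo ortho path, 0.64, and the exo ortho path, 0.68, about the same; the endo meta path, 0.77, and the exo meta path, 0.80, about the same.

Now the far side of each saddle point, the products. The calculation has a reaction energy on the exo ortho path of -47.6 kcal/mol in electronic energy between the separate, relaxed molecules of the two sides at ωB97M-V/def2-TZVP//B3LYP-D3(BJ)/def2-SVP in the gas phase. Next comes a reaction energy on the exo meta path of -49.5 kcal/mol in electronic energy between the separate, relaxed molecules of the two sides at ωB97M-V/def2-TZVP//B3LYP-D3(BJ)/def2-SVP in the gas phase. Beside these stands a reaction energy on the endo ortho path of -48.6 kcal/mol in electronic energy between the separate, relaxed molecules of the two sides at ωB97M-V/def2-TZVP//B3LYP-D3(BJ)/def2-SVP in the gas phase. The fourth product comes with a reaction energy on the endo meta path of -50.1 kcal/mol in electronic energy between the separate, relaxed molecules of the two sides at ωB97M-V/def2-TZVP//B3LYP-D3(BJ)/def2-SVP in the gas phase.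

One more set of barriers remains. The exo ortho path has a barrier of 11.7 kcal/mol in electronic energy above the separated molecules at B3LYP-D3(BJ)/def2-SVP in the gas phase on the exo ortho path. Its meta partner shows a barrier of 12.3 kcal/mol in electronic energy above the separated molecules at B3LYP-D3(BJ)/def2-SVP in the gas phase on the exo meta path. Turning to endo, the calculation has a barrier of 10.6 kcal/mol in electronic energy above the separated molecules at B3LYP-D3(BJ)/def2-SVP in the gas phase on the endo ortho path. Beside it stands a barrier of 11.7 kcal/mol in electronic energy above the separated molecules at B3LYP-D3(BJ)/def2-SVP in the gas phase on the endo meta path.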